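`C[c:4]1[c:3](N)[o:2][nH][c:1]1=O`

I start with the ring in which the bonds change: at the saddle point the reacting atoms C1, O2, C3 and C4 form a ring of four atoms. Let me see where they sit in the starting material, `C[c:4]1[c:3](N)[o:2][nH][c:1]1=O`. It is a five-membered ring. C1 carries the carbonyl oxygen and is bonded to C4 and to the ring nitrogen. C4 carries the methyl group and is bonded to C3. C3 carries the amino group and is bonded to O2. O2 is bonded to the ring nitrogen. That closes the ring.

Now the products, `C[C:4]#[C:3]N` and `O=[C:1]1N[O:2]1`. I go through the bonds one at a time. C1-C4 breaks. C3-O2 breaks. That frees C3 and C4 as a two-carbon unit with methyl on one end and the amino group on the other, drawn with a triple bond. What remains is C1, the nitrogen and O2. C1-O2 forms, so a three-membered ring closes, still with the carbonyl oxygen on C1. Two bonds break, one forms. I commit to that.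

The saddle point and the minima on both sides were optimised at B3LYP-D3(BJ)/def2-SVP. The other levels are single points on those geometries. My questions: how high is the climb at the geometry's own level? What do the other levels give for it? How much does the number move from one level to another?

I need a convention: energies are given in electronic energy at B3LYP-D3(BJ)/def2-SVP in the gas phase, unless something else is named, and a barrier is counted from the minimum at the reactant end of the path.

The barriers come next, starting with the geometry's own level. The calculation gives a 97.9 kcal/mol barrier in electronic energy above the minimum at the reactant end of the path at B3LYP-D3(BJ)/def2-SVP in the gas phase. Next I take away the dispersion term and keep the rest, and the calculation gives a 97.3 kcal/mol barrier in electronic energy above the minimum at the reactant end of the path at B3LYP/def2-SVP//B3LYP-D3(BJ)/def2-SVP in the gas phase. Then the third level, for which the calculation gives a 95.5 kcal/mol barrier in electronic energy above the minimum at the reactant end of the path at ωB97M-V/def2-TZVP//B3LYP-D3(BJ)/def2-SVP in the gas phase.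

Now the reaction energies, in the same order. At the geometry's own level the calculation gives a reaction energy of 81.1 kcal/mol in electronic energy between the minima at the two ends of the path at B3LYP-D3(BJ)/def2-SVP in the gas phase. Then comes a reaction energy of 79.5 kcal/mol in electronic energy between the minima at the two ends of the path at B3LYP/def2-SVP//B3LYP-D3(BJ)/def2-SVP in the gas phase. The third level yields a reaction energy of 77.3 kcal/mol in electronic energy between the minima at the two ends of the path at ωB97M-V/def2-TZVP//B3LYP-D3(BJ)/def2-SVP in the gas phase.

Now the shifts in the barrier against the geometry's own level. As for dispersion, at B3LYP-D3(BJ)/def2-SVP, in electronic energy, the D3(BJ) dispersion term moves the barrier, counted from the minimum at the reactant end of the path, by 0.6 kcal/mol, which counts as about the same. As for the third level, going from B3LYP-D3(BJ)/def2-SVP to ωB97M-V/def2-TZVP//B3LYP-D3(BJ)/def2-SVP, in electronic energy in the gas phase, lowers the barrier, counted from the minimum at the reactant end of the path, by 2.4 kcal/mol.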